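Which bonds change between the two sides of `CCCS(=O)(=O)[N:2]=[S@:8](C)[CH2:3][CH3:5]>>CCCS(=O)(=O)[NH:2][S:8]C.[CH2:3]=[CH2:5]`, and which molecules stand on each side?

N2 bears the propylsulfonyl group and is drawn doubly bonded to S8, and S8 also bears a methyl group and an ethyl group, whose methylene carbon C3 sits on sulfur and whose methyl carbon C5 carries H5. As drawn, from left to right, this step is a syn elimination of a sulfilimine over five centres, the nitrogen taking the beta hydrogen, giving an alkene and a sulfenamide. The five centres are N2, S8, C3, C5 and H5. The left side is one molecule, the sulfilimine `CCCS(=O)(=O)[N:2]=[S@:8](C)[CH2:3][CH3:5]`, with S8 drawn as a stereocentre. The right side holds two molecules, the sulfenamide `CCCS(=O)(=O)[NH:2][S:8]C` and ethene `[CH2:3]=[CH2:5]`. H5-C5 breaks and H5-N2 forms: H5 passes from C5 to N2, which bears the hydrogen and the sulfonyl group in the sulfenamide. C5 carries three hydrogens on the left and two on the right. C3-S8 breaks, and S8 keeps the methyl group and its link to nitrogen, drawn double on the left and single on the right. C5-C3 rises to a double bond, the one drawn in ethene.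

All energies are electronic energies in the gas phase; the two levels differ in how the energy is computed, not in the structures: the geometries are those of B3LYP-D3(BJ)/def2-SVP; each reaction energy is taken between the separate, relaxed molecules of the two sides. At B3LYP-D3(BJ)/def2-SVP this step's reaction energy is -0.6 kcal/mol; at B3LYP-D3(BJ)/def2-TZVP it is 3.4 kcal/mol: a shift of +4.0 kcal/mol; the reaction energy's sign turns between the two levels. Among the 39 steps counted for this class, shifts run from +2.1 kcal/mol to +4.9 kcal/mol in eight cases of ten, with a median of +3.2 kcal/mol; this step, one of those counted, lies inside that span. On a further step of the class, the class's rule gives that step's reaction energy at B3LYP-D3(BJ)/def2-TZVP as the one at B3LYP-D3(BJ)/def2-SVP plus 3.2 kcal/mol, give or take 1.7 kcal/mol, that span's farthest reach from its median; it is the shift's spread that the margin measures: how near either level comes to the true value is another matter. Worked on this step, -0.6 kcal/mol plus 3.2 kcal/mol makes 2.6 kcal/mol, against 3.4 kcal/mol at B3LYP-D3(BJ)/def2-TZVP, a gap of 0.8 kcal/mol, inside the margin.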